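`[Au+:3]<-1(<-[C:2]2N(c3c(C)cc(cc3C)C)CCN2c2c(C)cc(cc2C)C)<-[C:4](#[C:1]1C)c1ccc(Nc2nc(ccn2)-c2ccc(cc2)OC)cc1[NH2:5]>>[Au:3](<-[C:2]1N(CCN1c1c(cc(cc1C)C)C)c1c(C)cc(C)cc1C)[C:4]1=[C:1](C)[NH2+:5]c2c1ccc(c2)Nc1nc(-c2ccc(cc2)OC)ccn1`

I start at the far end of the drawing, at the methoxy group. It sits on a benzene ring, para to the pyrimidine that ring carries. An amino nitrogen links that pyrimidine at its carbon between the two ring nitrogens to a second benzene ring. This second ring interests me. It carries N5 as a free amino group with two hydrogens, and on the neighbouring ring carbon it carries C4. C4-C1 is an alkyne, and C1 ends in a methyl group. Now I reach the metal: Au3 holds C4 and C1 side-on. In the starting complex Au3 carries a dimesityl imidazolidinylidene carbene. The whole is a cation with one charge, computed without a counterion. A neural network potential named OrbMol v2 yielded energies and geometries.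

I turn to the end of the drawing. There N5, C1, C4 and two carbons of the second benzene ring form an indole frame, N5 carries the charge with its two hydrogens, and C4-C1 is drawn as a double bond. Au3 sits on C4 and on the carbene carbon C2. By the drawing, C1-N5 forms, and Au3-C1 breaks. What happens here is the closure of a five-membered ring by a neighbouring heteroatom on a gold-bound alkyne.

The drawing leaves me with questions. How far apart are C1 and N5 at the top of the path? How much of its hold on C1 has Au3 given up there? What happens to Au3-C4 and to the alkyne? Does the carbene stay put? What does the step cost?

I take the new bond first. C1-N5 is 2.29 Å at the saddle point and 1.52 Å after the step. At the saddle point Au3-C1 comes to 2.65 Å; it is 2.23 Å before the step and 3.06 Å after the step. Au3-C4 passes from 2.23 Å through 2.08 Å at the saddle point to 2.04 Å. C4-C1 moves from 1.23 Å before the step to 1.26 Å at the saddle point and to 1.33 Å after the step. The angle Au3-C4-C1 goes from 74° through 102° in the transition state to 129°. Before the step Au3-C2 is 2.03 Å, at the transition state 2.03 Å, after the step 2.04 Å. The angle C2-Au3-C4 passes from 179° at the saddle point to 175° after the step.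

Now I want the energies. OrbMol v2 imitates ωB97M-V/def2-TZVPD; a small network trained at this level on like steps corrected the electronic energies. The electronic energies hold no zero-point energy. The zero is the first minimum, in gas-phase electronic energy. The path passes over a saddle point 15.2 kcal/mol above the start. One starting conformer stands behind the barrier. The second minimum sits 5.7 kcal/mol below the first, and that leaves a barrier of 20.9 kcal/mol for the way back. Only this step of the cycle was calculated.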